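`C[O:3][C@@:1]1(CC2CC2)[N:2]=[N:5]1`

C1-N2 and C1-N5 have to break and N2-N5 has to rise to a triple bond in `C[O:3][C@@:1]1(CC2CC2)[N:2]=[N:5]1>>C[O:3][C:1]CC1CC1.[N:2]#[N:5]`. As drawn, from left to right, this step is a loss of dinitrogen from a diazirine to a carbene. The reactant is a neutral molecule built on a three-membered ring of C1, N2 and N5. Within this ring, N2 and N5 are joined by a double bond, and each nitrogen atom has C1 and the other nitrogen as its sole neighbours. C1 is the one carbon of the ring and has four neighbours: N2, N5, the methoxy oxygen O3 and a methylene carbon. O3 carries a methyl group and links it to C1. The methylene carbon bears two hydrogen atoms and joins C1 to a cyclopropane ring through one of that ring's three carbons. The molecule thus holds two three-membered rings that share no atom, with the methylene carbon standing between them. C1, N2 and N5 carry no hydrogen, and every atom of the reactant is drawn with zero formal charge. The methyl group, the methylene carbon and the cyclopropane ring are drawn alike on both sides of the arrow. The step turns one molecule into two, and the diazirine ring is gone from both of them. The products are dinitrogen, `N#N`, and the carbene `C[O:3][C:1]CC1CC1`, in which C1 has two neighbours, O3 and the methylene carbon. Counted from the reactant at its lowest located minimum: electronic energies, gas phase, geometries from B3LYP-D3(BJ)/def2-SVP throughout. -0.2 kcal/mol: by so much this step's barrier moves from B3LYP/def2-SVP, 28.4 kcal/mol, to B3LYP-D3(BJ)/def2-SVP, 28.2 kcal/mol. Its class, 53 steps computed alike, has a median of -0.3 kcal/mol for that change, with eight of ten from -0.9 kcal/mol to +0.6 kcal/mol: this step lies inside that span. The class's median move, -0.3 kcal/mol, is small: what counts on a next step of this class computed alike is the allowance: the barrier at B3LYP/def2-SVP with the median added came within 0.9 kcal/mol of the barrier at B3LYP-D3(BJ)/def2-SVP in eight of ten or more of these steps. On this step itself 28.4 kcal/mol with the median added gives 28.1 kcal/mol, 0.1 kcal/mol from the 28.2 kcal/mol at B3LYP-D3(BJ)/def2-SVP: within that allowance; taken as it is, the barrier at B3LYP/def2-SVP misses that at B3LYP-D3(BJ)/def2-SVP by 0.2 kcal/mol; this step is one of the 53 steps counted.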